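`C[O:8][CH2:1][CH2:2]C`

What does one extra methyl group on C2 do to a step in which C2 is itself a reacting atom? Let us put both ethers on the board. The hydrogen member is `C[O:8][CH2:1][CH2:2]C`, and the methyl member is `C[O:8][CH2:1][CH:2](C)C`. Written out for the hydrogen member, the step is `C[O:8][CH2:1][CH2:2]C>>C[O+:8]=[CH-:1].C[CH3:2]`. The bookkeeping is read straight off the drawing. C2-H1 forms. C1-H1 breaks. The carbon-carbon link between C1 and C2 breaks as well. C1, C2 and H1 make up a ring of three atoms at the saddle point, and the varied group sits directly on one corner of that ring, on the carbon that takes up H1 and leaves as the alkane.

We have three questions on the board. How high is the climb in each case? How long are the three changing bonds at the top? Where does the charge sit on the three ring atoms?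

We begin with the climb, and with the convention for it: barriers are counted from the minimum at the reactant end of the path; unless something else is named they are given in electronic energy, in the gas phase, at ωB97M-V/def2-TZVP//B3LYP-D3(BJ)/def2-SVP. At this level of theory the barrier of the methyl member and that of the hydrogen member lie 0.6 kcal/mol apart, which counts as about the same.

Now the geometry of the saddle point. The group stands on C2. The carbon-carbon bond that C2 gives up is our opening question, and the calculation gives that C2-C1 at the transition state of the hydrogen member, 2.27 Å, is shorter than C1-C2 at the transition state of the methyl member, 2.33 Å. Then the hydrogen on its way across the ring. In the hydrogen member, at this level, C2-H1 at the transition state of the hydrogen member, 1.41 Å, is longer than C1-H1, 1.22 Å.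

Charges are next, and they need a definition: bond orders are Wiberg bond orders in the IAO basis and charges are IAO charges, at B3LYP-D3(BJ)/def2-SVP. For the carbon that bears the varied group, the calculation gives that the charge on C2 at the transition state of the hydrogen member, -0.32 e, is more negative than that at the transition state of the methyl member, -0.15 e. For the remaining entries on our board, at this level the two members are about the same in the C2-H1 distance, the C1-H1 distance, the charge on C1 and the charge on H1, all at the transition state. As for the place of the saddle point along the path, the transition state is early in both members.

What is left is where the step ends, with the two fragments `[CH-]=[O+]C` and the alkane sitting side by side. At this level the reaction energy in electronic energy between the minima at the two ends of the path at ωB97M-V/def2-TZVP//B3LYP-D3(BJ)/def2-SVP in the gas phase for the hydrogen member, 65.0 kcal/mol, is lower than that for the methyl member, 66.2 kcal/mol.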